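`CC[C:5]#[N+:7][CH2-:1].C[C:4](C)=[CH:3]C(=O)C(F)(F)F`

The question: what does a trifluoroacetyl group on C3, in place of a trifluoromethyl group, do to the ring closure of `[CH2-][N+]#CCC` with a dimethyl-substituted alkene?

The reaction of the trifluoroacetyl member is drawn as `CC[C:5]#[N+:7][CH2-:1].C[C:4](C)=[CH:3]C(=O)C(F)(F)F>>CC[C:5]1=[N:7][CH2:1][C@H:3](C(=O)C(F)(F)F)[C:4]1(C)C`. In `C[C:4](C)=[CH:3]C(=O)C(F)(F)F`, C3 carries one hydrogen and the trifluoroacetyl group, while C4 carries two methyl groups. In `C[C:4](C)=[CH:3]C(F)(F)F`, the trifluoromethyl group stands in that same position on C3. In the partner, C1 is the methylene end, and C5 is the carbon that bears the ethyl group. The varied group sits directly on an atom that gains a bond: C1-C3 forms at that atom, and C5-C4 forms at the neighbouring C4. The product `CCC1=NC[C@H](C(=O)C(F)(F)F)C1(C)C` has a five-membered ring as drawn.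

The forecaster reasoned that C1 would be the nucleophilic end of the nitrile ylide (probably a mistake, as that end is usually the nitrile carbon, here C5) and that it would react fastest with an electron-poor alkene. The forecaster judged that the trifluoroacetyl group would pull density out of the double bond through the pi system. It reasoned that the carbonyl would also stabilise the negative charge developing at the carbon next to it. The trifluoromethyl group was thought to withdraw only inductively, with no pi overlap. The forecaster concluded that the trifluoroacetyl member should have the lower barrier and guessed a size for the gap.

Unless the sentence names something else, read every energy as electronic energy at ωB97M-V/def2-TZVP on geometries from B3LYP-D3(BJ)/def2-SVP in the gas phase and every barrier as measured from the separated molecules. On the direction of the effect, the blind forecast that the trifluoroacetyl member would have the lower barrier holds: the barrier in electronic energy above the separated molecules at ωB97M-V/def2-TZVP//B3LYP-D3(BJ)/def2-SVP in the gas phase for the trifluoromethyl member, 3.6 kcal/mol, is higher than that for the trifluoroacetyl member, -2.6 kcal/mol. On its size, the blind forecast of 6.0 kcal/mol for the gap by which the trifluoroacetyl member would lie below the other, both barriers taken in electronic energy above the separated molecules at ωB97M-V/def2-TZVP//B3LYP-D3(BJ)/def2-SVP in the gas phase, came out 0.2 kcal/mol too small, which counts as a hit. In the calculation, the barrier in electronic energy above the separated molecules at ωB97M-V/def2-TZVP//B3LYP-D3(BJ)/def2-SVP in the gas phase of the trifluoroacetyl member lies 6.2 kcal/mol below that of the trifluoromethyl member.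

Next come the two transition states. The bond orders are of Wiberg's kind, in the IAO basis, at B3LYP-D3(BJ)/def2-SVP. The bond to ask about now is C1-C3, at the atom that carries the group. In the optimised structures, the share of its change in bond order that C1-C3 has made at the transition state of the trifluoroacetyl member, 9%, is smaller than that at the transition state of the trifluoromethyl member, 20%. Turning to the neighbouring atom and its new bond, the share of its change in bond order that C5-C4 has made at the transition state of the trifluoromethyl member, 25%, and that at the transition state of the trifluoroacetyl member, 25%, are about the same. Within the trifluoroacetyl member, at the transition state of the trifluoroacetyl member, C1-C3 is less advanced than C5-C4. How evenly do the two bonds change? The synchronicity at the transition state of the trifluoromethyl member, 0.88, is larger than that at the transition state of the trifluoroacetyl member, 0.53. For the position on the path, the transition state is early in both members. At the end of the step, the reaction energy in electronic energy between the separate, relaxed molecules of the two sides at ωB97M-V/def2-TZVP//B3LYP-D3(BJ)/def2-SVP in the gas phase for the trifluoroacetyl member, -73.2 kcal/mol, is higher than that for the trifluoromethyl member, -78.4 kcal/mol. One further comparison of the two members: the barrier in electronic energy above the separated molecules at B3LYP-D3(BJ)/def2-SVP in the gas phase for the trifluoroacetyl member, -6.5 kcal/mol, is lower than that for the trifluoromethyl member, 0.1 kcal/mol.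

And the barrier beside the progress of C1-C3 at the transition state?

In this pair the lower barrier in electronic energy above the separated molecules at ωB97M-V/def2-TZVP//B3LYP-D3(BJ)/def2-SVP in the gas phase goes with the smaller share of its change in bond order that C1-C3 has made at the transition state.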